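How high is the barrier of this step, and how much does the number depend on the level of theory?

Let us start with the drawing: `C/[N+:8]([O-:7])=[CH:2]/C1CC1.COC[N:4]=[CH2:9]>>COC[N:4]1[O:7][N:8](C)[C@H:2](C2CC2)[CH2:9]1`. In the molecule with the cyclopropyl ring, C2 carries that ring and one hydrogen, and it is doubly bonded to N8. N8 bears a methyl group and O7; N8 has the positive formal charge and O7 the negative one. In the other molecule, N4 carries a methoxymethyl group, and the carbon at the other end of its double bond, C9, is a methylene end. Reading across the arrow, C2-C9 forms and O7-N4 forms. C2-N8 drops to a single bond, and C9-N4 drops to a single bond. The product has a five-membered ring of two nitrogens, one oxygen and two carbons.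

As drawn, from left to right, this step is a 1,3-dipolar cycloaddition of a nitrone to an imine. This way round is one of two ways in which these two partners could add; calculation alone does not settle which way such partners take in an experiment.

Now to the calculation. The saddle point and the minima on both sides were optimised at B3LYP-D3(BJ)/def2-SVP, and every other level here is a single point on those structures. The transition state is endo. How high does it lie at the level of the optimisation? What do the other levels give on the same structures, and by how much do their barriers differ?

The level is B3LYP-D3(BJ)/def2-SVP in the gas phase, the energies are given in electronic energy and a barrier is counted from the separated molecules, unless something else is named. For this saddle point the calculation gives a 15.1 kcal/mol barrier at B3LYP-D3(BJ)/def2-SVP in the gas phase, in electronic energy, above the separated molecules. Across the arrow, the computed value is a 2.2 kcal/mol reaction energy at B3LYP-D3(BJ)/def2-SVP in the gas phase, in electronic energy, between the separate, relaxed molecules of the two sides.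

Start the single points with one that keeps the functional and swaps the basis set. Here the saddle point comes out with a 15.2 kcal/mol barrier at B3LYP-D3(BJ)/6-31G(d)//B3LYP-D3(BJ)/def2-SVP in the gas phase, in electronic energy, above the separated molecules. Across the arrow stands a 1.3 kcal/mol reaction energy at B3LYP-D3(BJ)/6-31G(d)//B3LYP-D3(BJ)/def2-SVP in the gas phase, in electronic energy, between the separate, relaxed molecules of the two sides. With B3LYP-D3(BJ)/def2-SVP as the reference, B3LYP-D3(BJ)/6-31G(d)//B3LYP-D3(BJ)/def2-SVP moves the barrier, counted from the separated molecules, by no more than 0.1 kcal/mol, in electronic energy in the gas phase: the two values count as about the same.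

Another basis set comes next, again with the same functional. The saddle point now has a 22.5 kcal/mol barrier at B3LYP-D3(BJ)/def2-TZVP//B3LYP-D3(BJ)/def2-SVP in the gas phase, in electronic energy, above the separated molecules. Across the arrow stands a 10.1 kcal/mol reaction energy at B3LYP-D3(BJ)/def2-TZVP//B3LYP-D3(BJ)/def2-SVP in the gas phase, in electronic energy, between the separate, relaxed molecules of the two sides. With B3LYP-D3(BJ)/def2-SVP as the reference, B3LYP-D3(BJ)/def2-TZVP//B3LYP-D3(BJ)/def2-SVP gives a barrier, counted from the separated molecules, that is 7.4 kcal/mol higher, in electronic energy in the gas phase.

The remaining single point changes the functional and keeps the basis set of the optimisation. That calculation finds a 16.7 kcal/mol barrier at ωB97X-D/def2-SVP//B3LYP-D3(BJ)/def2-SVP in the gas phase, in electronic energy, above the separated molecules. Across the arrow it has a -3.5 kcal/mol reaction energy at ωB97X-D/def2-SVP//B3LYP-D3(BJ)/def2-SVP in the gas phase, in electronic energy, between the separate, relaxed molecules of the two sides. With B3LYP-D3(BJ)/def2-SVP as the reference, ωB97X-D/def2-SVP//B3LYP-D3(BJ)/def2-SVP gives a barrier, counted from the separated molecules, that is 1.6 kcal/mol higher, in electronic energy in the gas phase. Outside that comparison, for steps of this kind the more reliable ωB97M-V/def2-TZVP puts the reaction energy about 11 kcal/mol lower than B3LYP-D3(BJ)/def2-TZVP does, which would make it about -1 kcal/mol for this step. ωB97M-V/def2-TZVP also gives this step a barrier of 22.8 kcal/mol, though it may overshoot there.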